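The 4-(trifluoromethyl)phenyl member is drawn as `O=[C:2]1[CH2:7][CH:4]=[CH:3][C@H:9](c2ccc(C(F)(F)F)cc2)[O:5]1>>O=[C:2]=[O:5].FC(F)(F)c1ccc(/[CH:9]=[CH:3]\[CH:4]=[CH2:7])cc1`, and the benzyl member as `O=[C:2]1[CH2:7][CH:4]=[CH:3][C@H:9](Cc2ccccc2)[O:5]1>>O=[C:2]=[O:5].c1ccc(C/[CH:9]=[CH:3]\[CH:4]=[CH2:7])cc1`. The two reactions drawn here belong to one class: read from left to right, each is a retro-hetero-Diels-Alder loss of carbon dioxide from a 3,6-dihydro-2-pyranone to a diene.

Both members share one ring skeleton. Each reactant is a six-membered cyclic ester whose ring holds one oxygen and five carbons. Read round the ring by label, these are the carbonyl carbon C2, the methylene carbon C7, the alkene carbons C4 and C3, the stereocentre C9 with its one hydrogen, and the ring oxygen O5, which is bonded to C2. In both reactions two ring bonds break, C7-C2 and C9-O5, and the ring opens into two molecules. C7-C4 rises to a double bond. C3-C9 rises to a double bond. O5-C2 rises to a double bond, and C4-C3 drops to a single bond. C2 departs with O5 and the carbonyl oxygen as carbon dioxide, a product common to both members. The carbons C9, C3, C4 and C7 remain as a diene with a methylene end at C7. The one group that is changed sits on C9, an atom that loses its bond to O5. In the 4-(trifluoromethyl)phenyl member, C9 is bonded directly to a benzene ring that carries a trifluoromethyl group at the para position. In the benzyl member, a methylene carbon stands between C9 and an unsubstituted phenyl ring. In each diene this group stays on C9, at the end opposite C7.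

Both kinds of energy rest on the geometries computed at B3LYP-D3(BJ)/def2-SVP, and the harmonic frequencies are computed there too; all barriers here come from one level, B3LYP-D3(BJ)/def2-SVP, in the gas phase; both members' barriers are counted from the reactant at its lowest located minimum; which barrier is the lower is said only for gaps over 1.0 kcal/mol; a zero-point-corrected energy holds the electronic energy and the zero-point energy of the harmonic vibrations. In electronic energy the barrier is 38.0 kcal/mol for the 4-(trifluoromethyl)phenyl member and 46.2 kcal/mol for the benzyl member; the gap is 8.2 kcal/mol, and the lower barrier is the 4-(trifluoromethyl)phenyl member's. The 4-(trifluoromethyl)phenyl member comes to a barrier of 35.5 kcal/mol in the zero-point-corrected energy, the benzyl member to one of 43.4 kcal/mol; the gap is 7.9 kcal/mol, and the lower barrier is the 4-(trifluoromethyl)phenyl member's. Between electronic energy and the zero-point-corrected energy the two barriers move by -2.5 kcal/mol (the 4-(trifluoromethyl)phenyl member) and -2.8 kcal/mol (the benzyl member); the gap, the benzyl member's barrier less the 4-(trifluoromethyl)phenyl member's, goes from +8.2 kcal/mol to +7.9 kcal/mol: a move of 0.3 kcal/mol. For the 388 pairs counted in this class, which 307 reactions make up, a gap moves by 0.1 kcal/mol in the median where a barrier moves by 2.5 kcal/mol (sizes alone), and by 0.4 kcal/mol or less in eight pairs of ten; of the 268 pairs whose gap is called in electronic energy, the order in the zero-point-corrected energy is the same in 258, the reverse in none and too close to call in 10; the class's count takes in this pair too. Should a further pair of this class come up, the gap in the zero-point-corrected energy is usually found within 0.4 kcal/mol of the gap in electronic energy; a single barrier is another matter: its median move, 2.5 kcal/mol, is at least twice the gap's, 0.1 kcal/mol; how true the harmonic treatment is lies outside these numbers. With 0.3 kcal/mol, the move of this pair's gap lies within the allowance of 0.4 kcal/mol; the order of the two holds, with the 4-(trifluoromethyl)phenyl member the lower in electronic energy as in the zero-point-corrected energy.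

How often such an estimate holds was counted on some computed cases of the class; for further cases it may hold less often.

Outside that comparison, on the same geometries, the more reliable ωB97M-V/def2-TZVP gives electronic barriers of 45.9 kcal/mol for the 4-(trifluoromethyl)phenyl member and 52.6 kcal/mol for the benzyl member.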